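`C[B:8](C)[CH2:5]/[CH:9]=[CH:1]/c1ccncc1`

A: Boron B8 carries two methyl groups and sits on the methylene carbon C5; C5 is joined to C9, C9 is double-bonded to C1, and C1 carries the pyridine ring: `C[B:8](C)[CH2:5]/[CH:9]=[CH:1]/c1ccncc1>>C[B:8](C)[C@H:1](c1ccncc1)[CH:9]=[CH2:5]`.

B: What happens to those atoms?

A: The step drawn here, read from left to right, is a 1,3-borotropic shift of an allylboron compound.

A: B8-C1 forms and B8-C5 breaks, while C9-C1 drops to a single bond and C5-C9 rises to a double bond.

B: What would one expect from the structures alone?

A: The forecaster reasoned that the empty orbital on boron should bridge both ends of the allyl unit. It expected a closed loop without charge separation, and that loop should make the barrier easy to cross. It expected a barrier beneath those of carbon-only rearrangements. The forecaster reasoned that the product should lie uphill of the reactant, since the alkene would lose its conjugation with the ring and would become a terminal one.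

B: Then we need a convention before any energy.

A: Energies are given in electronic energy at ωB97M-V/def2-TZVP//B3LYP-D3(BJ)/def2-SVP in the gas phase, unless something else is named, and a barrier is counted from the reactant at its lowest located minimum. The calculation gives a 13.0 kcal/mol barrier in electronic energy above the reactant at its lowest located minimum at ωB97M-V/def2-TZVP//B3LYP-D3(BJ)/def2-SVP in the gas phase. The blind forecast of 16.0 kcal/mol for the barrier in electronic energy above the reactant at its lowest located minimum at ωB97M-V/def2-TZVP//B3LYP-D3(BJ)/def2-SVP in the gas phase lies 3.0 kcal/mol over the calculated value.

B: Now the vibrations. Where does the saddle point stand once they enter?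

A: The first correction brings a 14.2 kcal/mol barrier in electronic energy with zero-point energy above the reactant at its lowest located minimum at ωB97M-V/def2-TZVP//B3LYP-D3(BJ)/def2-SVP in the gas phase. Going from electronic energy to electronic energy with zero-point energy at B3LYP-D3(BJ)/def2-SVP in the gas phase raises the barrier, counted from the reactant at its lowest located minimum, by 1.2 kcal/mol.

B: Enthalpy?

A: Here the saddle point shows a 13.2 kcal/mol barrier in enthalpy above the reactant at its lowest located minimum at ωB97M-V/def2-TZVP//B3LYP-D3(BJ)/def2-SVP in the gas phase. Going from electronic energy to enthalpy at B3LYP-D3(BJ)/def2-SVP in the gas phase moves the barrier, counted from the reactant at its lowest located minimum, by 0.2 kcal/mol, which counts as about the same.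

B: And free energy?

A: The saddle point stands at a 16.9 kcal/mol barrier in free energy (harmonic, 1 atm) above the reactant at its lowest located minimum at ωB97M-V/def2-TZVP//B3LYP-D3(BJ)/def2-SVP in the gas phase. Going from electronic energy to free energy (harmonic, 1 atm) at B3LYP-D3(BJ)/def2-SVP in the gas phase raises the barrier, counted from the reactant at its lowest located minimum, by 3.9 kcal/mol.

B: What about the soft vibrations?

A: The treatment after Grimme gives each vibration an entropy between that of a harmonic oscillator and that of a free rotor, closer to the rotor the softer the vibration, while zero-point energy and enthalpy stay harmonic. That treatment yields a 15.8 kcal/mol barrier in free energy (low modes after Grimme, 1 atm) above the reactant at its lowest located minimum at ωB97M-V/def2-TZVP//B3LYP-D3(BJ)/def2-SVP in the gas phase.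

B: And the standard state?

A: Changing it gives a 16.9 kcal/mol barrier in free energy (harmonic, 1 M) above the reactant at its lowest located minimum at ωB97M-V/def2-TZVP//B3LYP-D3(BJ)/def2-SVP in the gas phase. The low-mode version stands at a 15.8 kcal/mol barrier in free energy (low modes after Grimme, 1 M) above the reactant at its lowest located minimum at ωB97M-V/def2-TZVP//B3LYP-D3(BJ)/def2-SVP in the gas phase.

B: Is there a second starting point for the count?

A: The path itself offers one, and there the calculation shows a 12.5 kcal/mol barrier in electronic energy above the minimum at the reactant end of the path at ωB97M-V/def2-TZVP//B3LYP-D3(BJ)/def2-SVP in the gas phase.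

B: Where does the step lead?

A: The step shows a 3.7 kcal/mol reaction energy in electronic energy between the minima at the two ends of the path at ωB97M-V/def2-TZVP//B3LYP-D3(BJ)/def2-SVP in the gas phase. The path also has a 5.4 kcal/mol reaction energy in electronic energy between the minima at the two ends of the path at B3LYP-D3(BJ)/def2-SVP in the gas phase. The calculation adds a 4.2 kcal/mol reaction energy in electronic energy between the separate, relaxed molecules of the two sides at ωB97M-V/def2-TZVP//B3LYP-D3(BJ)/def2-SVP in the gas phase. The blind forecast of 5.0 kcal/mol for the reaction energy in electronic energy between the separate, relaxed molecules of the two sides at ωB97M-V/def2-TZVP//B3LYP-D3(BJ)/def2-SVP in the gas phase lies 0.8 kcal/mol over the calculated value and counts as a hit.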